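Which groups sit on the reacting atoms of `C[CH2:9][OH:8].C[C:2](C)=[N:7]CC#N>>C[CH:9]=[O:8].C[CH:2](C)[NH:7]CC#N`? C2 carries two methyl groups and a double bond to N7, and N7 carries a cyanomethyl group. C9 carries one methyl group, O8 and the hydrogen H9, and O8 carries the hydrogen H8.

As drawn, from left to right, this step is an uncatalysed transfer of two hydrogens from an alcohol to an imine.

Which bonds must change? H9-C9 and O8-H8 break, while H9-C2 and H8-N7 form. C9-O8 gains double-bond character and C2-N7 drops to a single bond.

What might the structures alone lead one to expect? The forecaster reasoned that the two methyl groups would make C2 less eager to accept a hydride. It thought the cyanomethyl group would make the proton transfer to N7 less favourable, and that it would help hydride attack at C2 by polarising the double bond. The methyl group on C9 should stabilise the developing carbonyl group a little. The forecaster concluded that the barrier should be set by partial hydride character developing in a neutral ring with no catalyst. The forecaster reasoned that reducing the imine would slightly outweigh the cost of dehydrogenating the alcohol. It thought the cyanomethyl group would pull the balance back toward zero. The step was expected to run mildly downhill.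

How high is the climb? For all that comes now, the level is ωB97M-V/def2-TZVP//B3LYP-D3(BJ)/def2-SVP in the gas phase, the energies are given in electronic energy and a barrier is counted from the separated molecules, unless something else is named. The calculation arrives at a barrier of 29.1 kcal/mol in electronic energy above the separated molecules at ωB97M-V/def2-TZVP//B3LYP-D3(BJ)/def2-SVP in the gas phase. The blind forecast of 38.0 kcal/mol for the barrier in electronic energy above the separated molecules at ωB97M-V/def2-TZVP//B3LYP-D3(BJ)/def2-SVP in the gas phase turned out 8.9 kcal/mol too high.

What does the kind of energy do to this figure? First comes a barrier of 27.6 kcal/mol in electronic energy with zero-point energy above the separated molecules at ωB97M-V/def2-TZVP//B3LYP-D3(BJ)/def2-SVP in the gas phase. Next stands a barrier of 26.6 kcal/mol in enthalpy above the separated molecules at ωB97M-V/def2-TZVP//B3LYP-D3(BJ)/def2-SVP in the gas phase. Then the saddle point shows a barrier of 40.9 kcal/mol in free energy (harmonic, 1 atm) above the separated molecules at ωB97M-V/def2-TZVP//B3LYP-D3(BJ)/def2-SVP in the gas phase. The other treatment of the low modes gives a barrier of 40.9 kcal/mol in free energy (low modes after Grimme, 1 atm) above the separated molecules at ωB97M-V/def2-TZVP//B3LYP-D3(BJ)/def2-SVP in the gas phase. The standard state of a free energy for dissolved species is the fixed concentration to which each molecule is referred. That choice brings a barrier of 39.0 kcal/mol in free energy (harmonic, 1 M) above the separated molecules at ωB97M-V/def2-TZVP//B3LYP-D3(BJ)/def2-SVP in the gas phase. Its counterpart is a barrier of 39.0 kcal/mol in free energy (low modes after Grimme, 1 M) above the separated molecules at ωB97M-V/def2-TZVP//B3LYP-D3(BJ)/def2-SVP in the gas phase.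

What do other levels give on the same geometries? Keeping the structures of the saddle point and of the minima on both sides as B3LYP-D3(BJ)/def2-SVP gave them, the barrier in electronic energy above the separated molecules in the gas phase is 17.5 kcal/mol at B3LYP-D3(BJ)/def2-SVP, 25.9 kcal/mol at M06-2X/6-31G(d), 21.7 kcal/mol at ωB97X-D/def2-SVP, 27.4 kcal/mol at ωB97X-D/def2-TZVP and 29.1 kcal/mol at ωB97M-V/def2-TZVP. Each of them can also be read as a shift. Set against B3LYP-D3(BJ)/def2-SVP, M06-2X/6-31G(d)//B3LYP-D3(BJ)/def2-SVP raises the barrier, counted from the separated molecules, by 8.4 kcal/mol; both barriers are in electronic energy in the gas phase. Next, set against B3LYP-D3(BJ)/def2-SVP, ωB97X-D/def2-SVP//B3LYP-D3(BJ)/def2-SVP raises the barrier, counted from the separated molecules, by 4.2 kcal/mol; both barriers are in electronic energy in the gas phase. Then, set against B3LYP-D3(BJ)/def2-SVP, ωB97X-D/def2-TZVP//B3LYP-D3(BJ)/def2-SVP raises the barrier, counted from the separated molecules, by 9.9 kcal/mol; both barriers are in electronic energy in the gas phase.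

Where does the step lead? The path ends with a reaction energy of -5.7 kcal/mol in electronic energy between the minima at the two ends of the path at ωB97M-V/def2-TZVP//B3LYP-D3(BJ)/def2-SVP in the gas phase. The geometry's own level has a reaction energy of -5.9 kcal/mol in electronic energy between the minima at the two ends of the path at B3LYP-D3(BJ)/def2-SVP in the gas phase. The two sides show a reaction energy of -5.8 kcal/mol in electronic energy between the separate, relaxed molecules of the two sides at ωB97M-V/def2-TZVP//B3LYP-D3(BJ)/def2-SVP in the gas phase. The blind forecast of -4.0 kcal/mol for the reaction energy in electronic energy between the separate, relaxed molecules of the two sides at ωB97M-V/def2-TZVP//B3LYP-D3(BJ)/def2-SVP in the gas phase turned out 1.8 kcal/mol too high, which counts as a hit.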